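`CC[C:8]#[N+:6][S-:3].FC(F)(F)[C:7]#[CH:9]>>CC[c:8]1[n:6][s:3][cH:9][c:7]1C(F)(F)F`

`Fc1ccccc1[C:8]#[N+:6][S-:3].FC(F)(F)[C:7]#[CH:9]>>Fc1ccccc1-[c:8]1[n:6][s:3][cH:9][c:7]1C(F)(F)F`

Taken from left to right as drawn, each of the two reactions is a 1,3-dipolar cycloaddition of a nitrile sulfide to an alkyne.

In both the ethyl member and the 2-fluorophenyl member, the left-hand side holds the same alkyne, with a trifluoromethyl group on C7 and a hydrogen on C9, and beside it a nitrile sulfide, a chain of C8, N6 and S3 with a positive formal charge on N6 and a negative one on S3. The right-hand side of each reaction is one molecule, and that molecule contains a five-membered ring. The ring runs from C8 through N6, S3, C9 and C7 back to C8, and it carries no formal charges. Two bonds form, the same two in both members: C8-C7 joins the carbon of the nitrile sulfide to the alkyne carbon bearing the trifluoromethyl group, and S3-C9 joins the sulfur to the alkyne carbon bearing hydrogen. No connection between atoms of the left-hand side is lost. C8-N6 and C7-C9, drawn as triple bonds on the left-hand side, stand as ring bonds on the right-hand side. The one group that is changed sits on C8: an ethyl group in the ethyl member, a 2-fluorophenyl group in the 2-fluorophenyl member. It sits directly on an atom whose bonds change, on the carbon of the nitrile sulfide at the left and on a ring carbon at the right, where C7 is its neighbouring ring atom. The fluorine of the 2-fluorophenyl group stands further off, on the aryl carbon next to the one bound to C8.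

Reactants and products keep the structures optimised at B3LYP-D3(BJ)/def2-SVP, where their harmonic frequencies are computed as well; lower means further towards the negative; at 1.0 kcal/mol or less apart, two reaction energies are too close to call; a reaction energy is, for both members, the difference between the separate, relaxed molecules of the two sides, left-hand side subtracted from right-hand side; only the kind of energy changes; level and medium stay B3LYP-D3(BJ)/def2-SVP and the gas phase; the conditions behind a free energy are an ideal gas at 1 atm for each molecule, and 298.15 K; a product that is one molecule has less free motion than the two reactants had, and only the free energy counts that loss of entropy.

The ethyl member's reaction energy in electronic energy amounts to -88.3 kcal/mol, the 2-fluorophenyl member's to -84.1 kcal/mol: the ethyl member is lower in reaction energy by 4.2 kcal/mol.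

For the reaction energy in free energy the calculation returns -70.9 kcal/mol for the ethyl member and -66.3 kcal/mol for the 2-fluorophenyl member; the ethyl member's reaction energy is the lower of the two, by 4.6 kcal/mol.

The difference, the 2-fluorophenyl member's reaction energy less the ethyl member's, is itself a reaction energy: that of a formal exchange, the 2-fluorophenyl member's reaction run forwards and the ethyl member's run backwards.

On going from electronic energy to free energy the reaction energy of the ethyl member shifts by +17.4 kcal/mol, the one of the 2-fluorophenyl member by +17.8 kcal/mol: the difference goes from +4.2 kcal/mol to +4.6 kcal/mol, a change of 0.4 kcal/mol.

In this class, where 434 pairs of 325 reactions are counted, a pair's difference changes by a median of 0.4 kcal/mol, against 17.2 kcal/mol for a reaction energy alone, both as sizes; in eight pairs out of ten the change is 0.9 kcal/mol or less; for the 229 pairs that can be ranked in electronic energy, the ranking in free energy is the same in 205, reversed in none and too close to call in 24; this pair was itself counted for the class.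

In the case of one more pair from this class, carry the difference in electronic energy over unchanged; eight times out of ten the difference in free energy lies within 0.9 kcal/mol of that; the ranking is kept in 205 of 229 ranked pairs; a difference changes by 0.4 kcal/mol in the median, a reaction energy on its own shifts by 17.2 kcal/mol: at least twice as much; agreement between the two settings is counted; the accuracy of the harmonic treatment is a separate matter.

For this pair the rule is off by 0.4 kcal/mol, a miss within the 0.9 kcal/mol that covers eight pairs in ten; the ethyl member stays the lower member, in electronic energy and in free energy.

How often such an estimate holds was counted on some computed cases of the class; for further cases it may hold less often.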